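As drawn, the azide `N#CC[N:2]=[N+:6]=[N-:4]` carries a cyanomethyl group on N2, while N6 holds the formal positive charge and the terminal N4 the formal negative one. The alkyne `[CH:7]#[C:3]COC` has a methoxymethyl group on C3 and only a hydrogen on C7. In the product `COC[c:3]1[cH:7][n:4][n:6][n:2]1CC#N` a five-membered ring is drawn in which the substituted nitrogen is joined to the substituted carbon. Two bonds form, N2-C3 and N4-C7, and C3-C7 is a triple bond in the alkyne and a ring bond in the product.

The labelled reaction is `N#CC[N:2]=[N+:6]=[N-:4].COC[C:3]#[CH:7]>>COC[c:3]1[n:2](CC#N)[n:6][n:4][cH:7]1`. For a step between two molecules, how high is the barrier, and from which starting point is it counted? What do other levels give for the same geometries? What do the continuum models of the two solvents do to the value?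

A convention is needed at this point: the level is ωB97M-V/def2-TZVP//B3LYP-D3(BJ)/def2-SVP in the gas phase and the energies are given in electronic energy, unless something else is named; a barrier is counted from the separated molecules. On that footing the calculation finds a barrier of 15.4 kcal/mol in electronic energy above the separated molecules at ωB97M-V/def2-TZVP//B3LYP-D3(BJ)/def2-SVP in the gas phase.

Which other starting point does a step between two molecules offer? The same saddle point also has a barrier of 22.0 kcal/mol in electronic energy above the complex of the two partners at ωB97M-V/def2-TZVP//B3LYP-D3(BJ)/def2-SVP in the gas phase. As to the distance between the two starting points, counted from the complex of the two partners the barrier in electronic energy at B3LYP-D3(BJ)/def2-SVP in the gas phase is 9.1 kcal/mol higher than counted from the separated molecules. One caution: in a basis of this size each partner borrows the other's basis functions once the two are close, which lowers the complex and the transition state by a few kcal/mol against the separated molecules (basis-set superposition).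

The next variable is the level of theory, and keeping the structures of the saddle point and of the minima on both sides as B3LYP-D3(BJ)/def2-SVP gave them, the barrier in electronic energy above the separated molecules in the gas phase is 8.4 kcal/mol at B3LYP-D3(BJ)/def2-SVP, 8.4 kcal/mol at PBE0-D3(BJ)/def2-SVP, 12.9 kcal/mol at PBE0-D3(BJ)/def2-TZVP, 17.7 kcal/mol at ωB97X-D/def2-TZVP and 15.4 kcal/mol at ωB97M-V/def2-TZVP. The shifts can also be quoted one by one. In electronic energy in the gas phase, the change from B3LYP-D3(BJ)/def2-SVP to PBE0-D3(BJ)/def2-SVP//B3LYP-D3(BJ)/def2-SVP moves the barrier, counted from the separated molecules, by 0.1 kcal/mol, which counts as about the same. In the second comparison, in electronic energy in the gas phase, the change from B3LYP-D3(BJ)/def2-SVP to PBE0-D3(BJ)/def2-TZVP//B3LYP-D3(BJ)/def2-SVP raises the barrier, counted from the separated molecules, by 4.5 kcal/mol. For the third comparison, in electronic energy in the gas phase, the change from B3LYP-D3(BJ)/def2-SVP to ωB97X-D/def2-TZVP//B3LYP-D3(BJ)/def2-SVP raises the barrier, counted from the separated molecules, by 9.3 kcal/mol.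

The medium comes at the end of the survey. For acetonitrile, going from the gas phase to a conductor-like polarizable continuum model of acetonitrile at B3LYP-D3(BJ)/def2-SVP, in electronic energy, raises the barrier, counted from the separated molecules, by 3.4 kcal/mol, whereas going from the gas phase to the SMD (solvation model based on density) continuum model of acetonitrile at B3LYP-D3(BJ)/def2-SVP, in electronic energy, raises the barrier, counted from the separated molecules, by 2.2 kcal/mol. For toluene, going from the gas phase to a conductor-like polarizable continuum model of toluene at B3LYP-D3(BJ)/def2-SVP, in electronic energy, raises the barrier, counted from the separated molecules, by 1.9 kcal/mol. With the second model of that solvent, going from the gas phase to the SMD (solvation model based on density) continuum model of toluene at B3LYP-D3(BJ)/def2-SVP, in electronic energy, moves the barrier, counted from the separated molecules, by 0.4 kcal/mol, which counts as about the same.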